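`O=[C:2]=[CH:6]F.CC(C)(C)[CH:5]=[O:9]`

What does exchanging fluorine for chlorine on C6 do to the barrier when a halogenated ketene adds to the aldehyde `CC(C)(C)[CH:5]=[O:9]`?

The two ketenes are `O=[C:2]=[CH:6]F` and `O=[C:2]=[CH:6]Cl`. In each, C6 carries one hydrogen and the halogen and is doubly bonded to C2, which carries the ketene oxygen. In the aldehyde, C5 carries a tert-butyl group and is doubly bonded to O9. Two bonds form, C6-C5 and C2-O9. C6-C2 drops to a single bond, and C5-O9 drops to a single bond. The products, `CC(C)(C)[C@H:5]1[O:9][C:2](=O)[C@H:6]1F` and `CC(C)(C)[C@H:5]1[O:9][C:2](=O)[C@H:6]1Cl`, are four-membered lactones. The one change is the halogen on C6, and C6 is itself an atom that forms a new bond.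

The forecaster expected fluorine to donate strongly from its lone pairs into the carbon-carbon double bond of the ketene. It reasoned that this donation would stabilise the starting ketene (a mistake, since fluorine is known to destabilise ketenes) and oppose negative charge gathering on C6 at the transition state. The forecaster thought chlorine a weaker donor that would spread such charge through its diffuse valence shell. It concluded that the chloro member would have the lower barrier by a gap that it estimated.

Barriers are counted from the separated molecules; unless something else is named they are given in electronic energy, in the gas phase, at ωB97M-V/def2-TZVP//B3LYP-D3(BJ)/def2-SVP. The blind forecast that the chloro member would have the lower barrier does not hold: the barrier in electronic energy above the separated molecules at ωB97M-V/def2-TZVP//B3LYP-D3(BJ)/def2-SVP in the gas phase for the chloro member, 17.9 kcal/mol, is higher than that for the fluoro member, 13.1 kcal/mol. As for the margin, the blind forecast of 2.0 kcal/mol for the gap by which the chloro member would lie below the other, both barriers taken in electronic energy above the separated molecules at ωB97M-V/def2-TZVP//B3LYP-D3(BJ)/def2-SVP in the gas phase, came out 6.8 kcal/mol too large. With chlorine on C6, the barrier in electronic energy above the separated molecules at ωB97M-V/def2-TZVP//B3LYP-D3(BJ)/def2-SVP in the gas phase of the chloro member lies 4.8 kcal/mol above that of the fluoro member.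

Now the two transition states. The charges are IAO charges and the bond orders are of Wiberg's kind, in the IAO basis, at B3LYP-D3(BJ)/def2-SVP. The halogen stands on C6. The bond to ask about next is C6-C5, and C6-C5 at the transition state of the chloro member, 2.29 Å, is shorter than that bond at the transition state of the fluoro member, 2.33 Å. The other forming bond is C2-O9: the fluoro member shows C2-O9 measuring 1.88 Å at the transition state of the fluoro member, and the chloro member shows C2-O9 measuring 1.85 Å at the transition state of the chloro member. On the position along the path, the transition state is early in both members.

The charges come next. On the carbon that bears the halogen, the charge on C6 at the transition state of the fluoro member, -0.05 e, is more positive than that at the transition state of the chloro member, -0.35 e. At its neighbour C2, the charge on C2 at the transition state of the chloro member, 0.46 e, is more positive than that at the transition state of the fluoro member, 0.43 e. The two members are about the same in the charge on C5 and the charge on O9, all at the transition state.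

The step ends at the lactone, and the reaction energy in electronic energy between the separate, relaxed molecules of the two sides at ωB97M-V/def2-TZVP//B3LYP-D3(BJ)/def2-SVP in the gas phase for the fluoro member, -44.9 kcal/mol, is lower than that for the chloro member, -36.2 kcal/mol. A second pair of barriers stands beside the first: the barrier in electronic energy above the separated molecules at B3LYP-D3(BJ)/def2-SVP in the gas phase for the chloro member, 14.2 kcal/mol, is higher than that for the fluoro member, 10.1 kcal/mol.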